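The forecaster could see the structures, the bonds that change, the level, the medium and what was asked, and it could see no number from the calculation. The step as drawn is `CC[C:1]#[N+:5][CH2-:9].C[C:3](C)=[CH:2]C(=O)C(F)(F)F>>CC[C:1]1=[N:5][CH2:9][C@H:2](C(=O)C(F)(F)F)[C:3]1(C)C`. The step drawn here, read from left to right, is a 1,3-dipolar cycloaddition of a nitrile ylide to an alkene. Partner A is `[CH2-:9][N+:5]#[C:1]CC`, which bears C1, N5 and C9, and partner B is `C[C:3](C)=[CH:2]C(=O)C(F)(F)F`, which bears C2 and C3. Two bonds form, C1-C3 and C9-C2. C1 bears an ethyl group, C3 bears two methyl groups, and C2 bears the trifluoroacetyl group. The product as drawn holds a five-membered ring. The transition state in question is the s-cis one.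

The forecaster reasoned that the trifluoroacetyl group would make the alkene strongly electron-poor. It reasoned that the filled orbital of partner A would interact chiefly with the empty orbital of partner B. The forecaster expected that filled orbital to be heaviest on C9, so C9 should lead the attack and land on C2. The forecaster argued that C1-C3 would lag, because C3 would be crowded by its two methyl groups and would be the less attractive partner for C1. The forecaster reasoned that partner A would be a highly reactive dipole and that partner B would be strongly activated, which should keep the barrier down. It expected the two methyl groups on C3 and a slight twist in partner B to push the barrier up somewhat. The forecaster concluded that the transition state would be early. It expected C9-C2 to be the shorter of the two forming bonds and C1-C3 to stay long. The forecaster guessed a figure for the barrier and one for each of the two lengths.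

Here the level is ωB97M-V/def2-TZVP//B3LYP-D3(BJ)/def2-SVP in the gas phase, energies are told in electronic energy and a barrier is measured from the separated molecules, save where something else is named. The calculation locates a saddle point with a single imaginary frequency of 153i cm-1. Its height is a 3.3 kcal/mol barrier in electronic energy above the complex of the two partners at ωB97M-V/def2-TZVP//B3LYP-D3(BJ)/def2-SVP in the gas phase. A second figure for the same saddle point is a -2.6 kcal/mol barrier in electronic energy above the separated molecules at ωB97M-V/def2-TZVP//B3LYP-D3(BJ)/def2-SVP in the gas phase. The blind forecast of 9.5 kcal/mol for the barrier in electronic energy above the separated molecules at ωB97M-V/def2-TZVP//B3LYP-D3(BJ)/def2-SVP in the gas phase turned out 12.1 kcal/mol too high. The separated molecules first bind to a complex that lies 5.9 kcal/mol below them; the saddle point lies above that complex and below the separated molecules: hence the minus sign.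

Each partner pays in distortion: the electronic distortion energy of partner A at B3LYP-D3(BJ)/def2-SVP in the gas phase, 4.6 kcal/mol, is smaller than that of partner B, 6.4 kcal/mol. Set against this stands an electronic interaction energy of -17.5 kcal/mol between the two distorted partners at the transition state at B3LYP-D3(BJ)/def2-SVP in the gas phase. The step as a whole comes with a reaction energy that comes to -73.2 kcal/mol in electronic energy between the separate, relaxed molecules of the two sides at ωB97M-V/def2-TZVP//B3LYP-D3(BJ)/def2-SVP in the gas phase.

The bond orders are of Wiberg's kind, in the IAO basis and the charges are IAO charges, at B3LYP-D3(BJ)/def2-SVP. As for the charge between the two molecules, partner A has given up 0.26 e of charge at the transition state, and partner B has taken up 0.26 e of charge at the transition state.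

Turning to the geometry of the saddle point, the optimised structure has C1-C3 at 2.31 Å at the transition state. The forecast of 2.70 Å for C1-C3 turned out 0.39 Å too long. The same bond stands in the finished ring with C1-C3 at 1.54 Å at the product end of the path. The other forming bond appears with C9-C2 at 2.87 Å at the transition state. The forecast of 2.20 Å for C9-C2 turned out 0.67 Å too short. In the finished ring the computed structure has C9-C2 at 1.57 Å at the product end of the path.

How far have the bonds come? The saddle point carries a C1-C3 bond order of 0.26 at the transition state and a C9-C2 bond order of 0.09. Elsewhere among the reacting atoms the calculation has a C3-C2 bond order of 1.50 and a C9-N5 bond order of 1.53. In the motion across the saddle point, C1-C3 makes up 67% of the stretching of the two forming bonds in the imaginary mode, and C9-C2 makes up 33% of the stretching of the two forming bonds in the imaginary mode. In terms of bond order, C1-C3 has made 25% of its change in bond order at the transition state, and C9-C2 has made 9% of its change in bond order. The two forming bonds have made 17% of their change in bond order on average, and the computed structure has a synchronicity of 0.53 at the transition state. As to the position of the saddle point along the path, the blind forecast that the transition state would be early holds: this is an early transition state.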